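I start with what the forecaster could see. It had the structures, the bonds that change, the level and the medium. It had no number from the calculation.

Here is the step as drawn: `O=[S:1]1(=O)[CH2:7][CH:8]=[CH:10][C:5](c2cccc(Cl)c2)=[CH:9][CH2:4]1>>O=[S:1]=O.Clc1cccc(/[C:5](=[CH:10]/[CH:8]=[CH2:7])[CH:9]=[CH2:4])c1`. As drawn, from left to right, this step is a cheletropic loss of sulfur dioxide from a 2,7-dihydrothiepine 1,1-dioxide to a hexa-1,3,5-triene whose middle double bond is cis along the chain.

I read the left side. It is a seven-membered ring of one sulfur and six carbons. The sulfur carries two oxygens. Going round from S1 I meet C7, C8, C10, C5, C9 and C4, then S1 again. C8 and C10 share a double bond, and so do C5 and C9. C5 also carries an aryl ring with a chlorine on it. Now the right side. C7-S1 and C4-S1 break, and the sulfur leaves with its two oxygens. C7-C8 rises to a double bond, and so do C10-C5 and C9-C4. C8-C10 drops to a single bond, and so does C5-C9. That is the drawing settled.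

Now the forecast. The forecaster pictured both carbon-sulfur bonds breaking in one concerted motion. It argued that the seven-membered ring should already be bent toward the helical shape the departing triene needs. The forecaster expected this step to be easier than the five-membered sulfone fragmentation. It guessed one figure for the barrier from these points. The forecaster reasoned that charge or radical character on C4 would be stabilised by the aryl ring and the adjacent alkene. C7 would have only an unsubstituted alkene beside it. The forecaster expected C4-S1 to be the longer bond at the transition state, with C7-S1 a bit shorter. It guessed a distance for each. The transition state should be central in geometry, with both bonds stretched but neither severed.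

I turn to the calculation. What follows is free energy (harmonic, 1 M) at ωB97M-V/def2-TZVP on geometries from B3LYP-D3(BJ)/def2-SVP in the gas phase wherever nothing else is named, with each barrier counted from the reactant at its lowest located minimum. Where does the whole step end? For that I take a reaction energy in free energy (harmonic, 1 M) between the separate, relaxed molecules of the two sides at ωB97M-V/def2-TZVP//B3LYP-D3(BJ)/def2-SVP in the gas phase that comes to 5.5 kcal/mol. How high is the pass? The calculation gives a barrier in free energy (harmonic, 1 M) above the reactant at its lowest located minimum at ωB97M-V/def2-TZVP//B3LYP-D3(BJ)/def2-SVP in the gas phase that comes to 33.5 kcal/mol. The blind forecast of 26.0 kcal/mol for the barrier in free energy (harmonic, 1 M) above the reactant at its lowest located minimum at ωB97M-V/def2-TZVP//B3LYP-D3(BJ)/def2-SVP in the gas phase came out 7.5 kcal/mol too low.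

Next, the geometry. The optimised ring has C7-S1 at 1.85 Å at the reactant end of the path and C4-S1 at 1.85 Å. I go to the saddle point and take one bond at a time. There I find C7-S1 at 2.25 Å at the transition state. The forecast of 2.32 Å for C7-S1 came out 0.07 Å too long, which counts as a hit. The same structure has C4-S1 at 2.54 Å. The forecast of 2.48 Å for C4-S1 came out 0.06 Å too short, which counts as a hit.

How far have the bonds come? By bond order is meant the Wiberg bond order in the IAO basis, by charge the IAO charge, at B3LYP-D3(BJ)/def2-SVP. The saddle point carries a bond order of 0.34 for C7-S1 at the transition state and a bond order of 0.19 for C4-S1. C7-S1 has made 57% of its change in bond order, and C4-S1 has made 75% of its change in bond order. C4-S1 is further along than C7-S1 at the transition state.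

I check the carbon chain next. Its outer and middle links show a bond order of 1.44 for C7-C8 at the transition state, a bond order of 1.43 for C10-C5 and a bond order of 1.61 for C9-C4. The two remaining links show a bond order of 1.38 for C8-C10 and a bond order of 1.25 for C5-C9.

One atom is left to check, the sulfur. The ring has S1 with a charge of 1.90 e at the reactant end of the path. The saddle point has S1 with a charge of 1.47 e at the transition state.

Now the shape of the whole event. The path has a single stage, with a synchronicity of 0.87 at the transition state. On average the two breaking bonds stand at 66% of their change in bond order at the transition state. The blind forecast that the transition state would be central does not hold: this is a late transition state.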